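The two partners carry their groups close to the reacting atoms. In the azide `N#CC[N:1]=[N+:5]=[N-:7]`, N1 bears the methylene carbon of a cyanomethyl group, N5 stands in the middle of the chain with a formal positive charge, and N7 is the terminal nitrogen with a formal negative charge. In the alkene `CC(=O)O[CH:9]=[C:6](C)C`, C9 carries one hydrogen and the oxygen of an acetoxy group, while C6 carries two methyl groups and no hydrogen.

The step drawn here, read from left to right, is a 1,3-dipolar cycloaddition of an azide to an alkene.

Comparing the two sides as drawn, N1-C6 and N7-C9 are the new bonds. C6-C9 drops to a single bond, and so does N1-N5. The product `CC(=O)O[C@@H:9]1[N:7]=[N:5][N:1](CC#N)[C:6]1(C)C` holds a ring of five atoms, namely N1, N5, N7, C9 and C6, and the cyanomethyl and acetoxy groups remain outside it as substituents on N1 and C9.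

The saddle point of this step, where the reacting atoms form a ring of five atoms, was optimised at B3LYP-D3(BJ)/def2-SVP, as were the minima on both sides. Each other level discussed here is a single point on those structures. Three questions are open. How high does the saddle point stand? What energy separates the two sides of the step? How far do these numbers differ from level to level?

Energies need a convention: unless something else is named, an energy here is an electronic energy at B3LYP-D3(BJ)/def2-SVP in the gas phase, and a barrier is counted from the separated molecules. For this saddle point the calculation finds a 13.7 kcal/mol barrier in electronic energy above the separated molecules at B3LYP-D3(BJ)/def2-SVP in the gas phase. The first single point yields a 12.7 kcal/mol barrier in electronic energy above the separated molecules at B3LYP-D3(BJ)/6-31G(d)//B3LYP-D3(BJ)/def2-SVP in the gas phase. The second brings a 14.2 kcal/mol barrier in electronic energy above the separated molecules at PBE0-D3(BJ)/def2-SVP//B3LYP-D3(BJ)/def2-SVP in the gas phase. The third brings an 18.2 kcal/mol barrier in electronic energy above the separated molecules at ωB97X-D/def2-SVP//B3LYP-D3(BJ)/def2-SVP in the gas phase. The fourth and final one yields a 23.2 kcal/mol barrier in electronic energy above the separated molecules at M06-2X/def2-TZVP//B3LYP-D3(BJ)/def2-SVP in the gas phase.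

Now the step from end to end, from the two reactants to the drawn product. The optimised structures have a reaction energy in electronic energy between the separate, relaxed molecules of the two sides at B3LYP-D3(BJ)/def2-SVP in the gas phase that comes to -29.9 kcal/mol. The first single point yields a reaction energy in electronic energy between the separate, relaxed molecules of the two sides at B3LYP-D3(BJ)/6-31G(d)//B3LYP-D3(BJ)/def2-SVP in the gas phase that comes to -31.0 kcal/mol. The second brings a reaction energy in electronic energy between the separate, relaxed molecules of the two sides at PBE0-D3(BJ)/def2-SVP//B3LYP-D3(BJ)/def2-SVP in the gas phase that comes to -36.9 kcal/mol. The third brings a reaction energy in electronic energy between the separate, relaxed molecules of the two sides at ωB97X-D/def2-SVP//B3LYP-D3(BJ)/def2-SVP in the gas phase that comes to -37.2 kcal/mol. The fourth yields a reaction energy in electronic energy between the separate, relaxed molecules of the two sides at M06-2X/def2-TZVP//B3LYP-D3(BJ)/def2-SVP in the gas phase that comes to -29.6 kcal/mol.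

What remains is the distance of each barrier from the one at the level of the geometry, taken in the order used above. To begin, in electronic energy in the gas phase, the change from B3LYP-D3(BJ)/def2-SVP to B3LYP-D3(BJ)/6-31G(d)//B3LYP-D3(BJ)/def2-SVP moves the barrier, counted from the separated molecules, by 1.0 kcal/mol, which counts as about the same. Next, in electronic energy in the gas phase, the change from B3LYP-D3(BJ)/def2-SVP to PBE0-D3(BJ)/def2-SVP//B3LYP-D3(BJ)/def2-SVP moves the barrier, counted from the separated molecules, by 0.5 kcal/mol, which counts as about the same. Then, in electronic energy in the gas phase, the change from B3LYP-D3(BJ)/def2-SVP to ωB97X-D/def2-SVP//B3LYP-D3(BJ)/def2-SVP raises the barrier, counted from the separated molecules, by 4.5 kcal/mol. Finally, in electronic energy in the gas phase, the change from B3LYP-D3(BJ)/def2-SVP to M06-2X/def2-TZVP//B3LYP-D3(BJ)/def2-SVP raises the barrier, counted from the separated molecules, by 9.5 kcal/mol.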